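`C/[N:3]=[N+:9](\C)[N-:8]C(=O)C(F)(F)F.C1C[CH:2]=[CH:4]O1>>C[N:3]1[N:9](C)[N:8](C(=O)C(F)(F)F)[C@H:4]2OCC[C@@H:2]12`

`COC(=O)[N-:8]/[N+:9](C)=[N:3]/C.C1C[CH:2]=[CH:4]O1>>COC(=O)[N:8]1[N:9](C)[N:3](C)[C@@H:2]2CCO[C@H:4]12`

One class holds both reactions shown: taken from left to right as drawn, either one is a 1,3-dipolar cycloaddition of an azimine to an alkene.

Both reactions start from the same alkene, a five-membered ring of four carbon atoms and one oxygen atom whose double bond joins C2 and C4, with C4 bonded to the ring oxygen. In both, the other molecule on the left-hand side is an open chain of three nitrogen atoms: N3 carries a methyl group and is double-bonded to N9, N9 carries a methyl group and a formal positive charge, and N8 carries a formal negative charge and the group that varies. On the right-hand side of each reaction stands one neutral molecule, in which N3, N9, N8, C4 and C2 form a new five-membered ring fused to the oxygen ring through C2-C4. Two bonds are new on that side: N3-C2 and N8-C4. N3-N9 drops to a single bond, C2-C4 drops to a single bond, and the formal charges on N9 and N8 are gone. One group is changed. In the trifluoroacetyl member it is a carbonyl carbon bearing a trifluoromethyl group; in the methoxycarbonyl member it is a carbonyl carbon bearing a methoxy group. On both sides of both reactions, this carbonyl carbon is bonded directly to N8, an atom whose bonds change. The trifluoromethyl part or the methoxy part stands further off, beyond that carbon.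

The same structures, those optimised in the gas phase, are used in both media; lower means further towards the negative; at 1.0 kcal/mol or less apart, two reaction energies are too close to call; for both members the reaction energy is taken between the separate, relaxed molecules of the two sides, right-hand side less left-hand side; only the medium changes; the reaction energies stay electronic and at B3LYP-D3(BJ)/def2-SVP.

Taken in the gas phase, the reaction energy is -43.4 kcal/mol in the trifluoroacetyl member's case and -45.5 kcal/mol in the methoxycarbonyl member's; the difference comes to 2.1 kcal/mol, and the lower value belongs to the methoxycarbonyl member.

For the reaction energy in a conductor-like polarizable continuum model of acetonitrile the calculation returns -38.6 kcal/mol for the trifluoroacetyl member and -40.5 kcal/mol for the methoxycarbonyl member; the difference comes to 1.9 kcal/mol, and the lower value belongs to the methoxycarbonyl member.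

On paper, the methoxycarbonyl member's reaction forwards and the trifluoroacetyl member's backwards add up to an exchange, whose energy is the methoxycarbonyl member's reaction energy less the trifluoroacetyl member's.

On going from the gas phase to the conductor-like model of acetonitrile the reaction energy of the trifluoroacetyl member shifts by +4.8 kcal/mol, the one of the methoxycarbonyl member by +5.0 kcal/mol; with its sign, the difference is -2.1 kcal/mol before and -1.9 kcal/mol after the change, 0.2 kcal/mol apart.

For 289 pairs from 214 reactions of the class, 1.0 kcal/mol is the median size of a difference's change, 6.1 kcal/mol that of a reaction energy's shift; in eight pairs out of ten the change is 1.7 kcal/mol or less; ranking is possible in the gas phase for 224 pairs: in the conductor-like model of acetonitrile the ranking comes out the same in 193, opposite in 1, too close to call in 30; this pair was itself counted.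

If a further pair from the class is to be judged, the difference in the gas phase is kept as the estimate in the conductor-like model of acetonitrile, with 1.7 kcal/mol either way covering eight cases out of ten; the ranking is kept in 193 of 224 ranked pairs; for a single reaction energy the median shift is 6.1 kcal/mol, two times the difference's 1.0 kcal/mol or more; what is measured is the change of medium, not the error of the continuum model.

This pair: a change of 0.2 kcal/mol in the difference, within the 1.7 kcal/mol that covers eight pairs in ten; the methoxycarbonyl member stays the lower member, in the gas phase and in the conductor-like model of acetonitrile.

How often such an estimate holds was counted on some computed cases of the class; for further cases it may hold less often.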